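A: Three bonds carry this step, `c1cc([C@H:4]2[CH:8]=[CH:10][CH2:5][CH:7]=[CH:6]2)co1>>c1cc(-[c:4]2[cH:8][cH:10][cH:5][cH:7][cH:6]2)co1.[H][H]`: H4-H5 forms, while H4-C4 and C5-H5 break.

B: Where do those two hydrogens stand as drawn?

A: H4 is the lone hydrogen on C4, the ring carbon that also bears the furan at its third position. H5 is one of the two hydrogens on C5, the methylene carbon of the same ring.

B: How are C4 and C5 related?

A: Walk round the ring and you meet C4, C8, C10, C5, C7 and C6, then C4 again. Two ring atoms lie between C4 and C5 on either side, and no bond joins those two carbons. The double bond C8-C10 stands on one side and the double bond C7-C6 on the other.

B: So the new bond joins two hydrogens that start on separate, non-neighbouring carbons. What remains on the ring?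

A: C8, C10, C7 and C6 keep their hydrogens, and C5 keeps its second one. With H4 and H5 gone, each ring carbon has three neighbours, and the ring is a phenyl group on the furan.

B: And the carbon skeleton of that ring?

A: C8-C10 and C7-C6 are drawn double in the reactant, whereas C4-C8, C4-C6, C10-C5 and C5-C7 are drawn single. In the product, all of them are ring bonds of the phenyl group. The furan has no bond among those that change, and the link from C4 to the furan stays.

B: How high is the climb to release a hydrogen molecule from that ring?

A: Energies are electronic, at B3LYP-D3(BJ)/def2-SVP; the barrier is counted from the minimum at the reactant end of the path; each number in a solvent rests on single points at the gas-phase geometries and is set against the gas phase; 0.5 kcal/mol or less counts as about the same. The calculation finds a barrier of 43.5 kcal/mol in the gas phase for the removal of H4 and H5.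

B: For acetonitrile, the conductor-like model lowers the barrier by 0.6 kcal/mol; SMD lowers it by 0.4 kcal/mol: the second counts as about the same as in the gas phase.

A: For toluene, the conductor-like model lowers the barrier by 0.3 kcal/mol; SMD leaves it unchanged to the tenth of a kcal/mol: both count as about the same as in the gas phase.

B: In the conductor-like model the barrier comes out about the same in acetonitrile and in toluene: 0.3 kcal/mol apart.

A: Charges are IAO charges.

B: The named atoms are the ring carbons C4, C8, C10, C5, C7 and C6 and the hydrogens H4 and H5: H4-H5 forms, H4-C4 and C5-H5 break, and the ring bonds between those carbons become those of the phenyl group.

A: Signs aside, the named atoms bear 0.36 e less charge at the transition state than at the reactant end of the path. In every 100 steps computed alike whose named atoms bear over 0.10 e less charge, signs aside, at the transition state, acetonitrile in the conductor-like model lowers the barrier in 30, raises it in 35 and leaves it about the same in 35: this step belongs to the 30 with the lower barrier; in SMD acetonitrile leaves this step's barrier about the same.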